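`C[C:7](C#N)=[N+:4]=[N-:6].COC[CH:2]=[S:9]`

The ring of atoms in which the bonds change has five members at the saddle point, C7, N4, N6, C2 and S9, and they come from two molecules: `C[C:7](C#N)=[N+:4]=[N-:6].COC[CH:2]=[S:9]>>COC[C@H:2]1[N:6]=[N:4][C@@:7](C)(C#N)[S:9]1`. As drawn, from left to right, this step is a 1,3-dipolar cycloaddition of a diazo compound to a thiocarbonyl group. The diazo compound `C[C:7](C#N)=[N+:4]=[N-:6]` has a carbon, C7, that bears a methyl group and a cyano group and is joined by a double bond to N4. N4 carries the formal plus charge and is double-bonded to the end nitrogen, N6, which carries the formal minus charge. The partner `COC[CH:2]=[S:9]` is a thiocarbonyl compound: its carbon, C2, bears one hydrogen and a methoxymethyl group, and a double bond joins it to S9. Two bonds form between the molecules: C7-S9 joins the diazo carbon to sulfur, and N6-C2 joins the end nitrogen to the thiocarbonyl carbon. C7-N4 drops to a single bond, and S9-C2 drops to a single bond. What is new in the product is a five-membered ring of one sulfur, two nitrogens and two carbons, and the formal charges on N4 and N6 are gone. C7 now bears its methyl and cyano groups plus N4 and S9. C2 now bears its hydrogen and methoxymethyl group plus N6 and S9. Both carbons are stereocentres as drawn. In this class two molecules meet at the saddle point; level, geometries and harmonic frequencies: B3LYP-D3(BJ)/def2-SVP; ideal gases, 298.15 K, 1 atm each; barriers count from the separated molecules. From electronic to Gibbs free energy a barrier adds three changes: zero-point energy, thermal enthalpy, and entropy times minus the temperature. This step's correction, +13.8 kcal/mol, is the barrier in free energy, 16.3 kcal/mol, less the electronic barrier, 2.5 kcal/mol. The entropy term alone comes to +13.2 kcal/mol: at the saddle point two molecules move as one unit, and free motion has turned into vibration. 47 steps of the class are counted: their median correction is +14.4 kcal/mol, and four of five run from +13.3 kcal/mol to +15.0 kcal/mol; this step's correction lies inside that range. A margin of 1.1 kcal/mol around the electronic barrier plus 14.4 kcal/mol took in at least four in five of these steps: keep it for a further step. 2.5 kcal/mol plus 14.4 kcal/mol makes 16.9 kcal/mol; computed: 16.3 kcal/mol; the gap, 0.6 kcal/mol, lies inside the margin.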